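`C=[CH:8][CH:9]=O.C/[CH:7]=[CH:3]\N`

On the drawing, an amino group sits on C3 and a methyl group on C7, and these two carbons, each also bearing one hydrogen, are the ends of a carbon-carbon double bond. The amino and methyl groups stand cis across that double bond, so this partner is a cis enamine. The other partner is acrolein: its aldehyde carbon C9 bears one hydrogen and a double bond to oxygen, and it is joined by a single bond to the vinyl carbon C8, which bears one hydrogen and a double bond to a methylene end. The step joins the two molecules into one: `C=[CH:8][CH:9]=O.C/[CH:7]=[CH:3]\N>>C=[CH:8][C@@H:3](N)[C@@H:7](C)[CH:9]=O`. The steps of its class are taken from two public data sets and computed anew: those in which the same pattern of bonds between the same elements forms, breaks and changes in order.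

In this step the enamine carbons are put between the two carbons of acrolein. C9-C8 breaks, which separates the aldehyde group from the vinyl group. C3-C8 forms, and the vinyl group now stands on the carbon with the amino group. C7-C9 forms, and the aldehyde group now stands on the carbon with the methyl group. C3-C7 drops to a single bond. Each hydrogen stays on its carbon, the amino group stays on C3 and the methyl group stays on C7. The carbon-oxygen double bond at C9 and the double bond from C8 to its methylene end appear in the product as they do in acrolein. The product is an open chain, with C3 and C7 each drawn as a stereocentre of one defined configuration. At the saddle point the reacting atoms C3, C7, C9 and C8 form a ring of four atoms.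

Geometries from B3LYP-D3(BJ)/def2-SVP; on them electronic energies in the gas phase, barriers from the separated molecules. The barrier of this step: 51.6 kcal/mol at B3LYP/def2-SVP; 44.8 kcal/mol at B3LYP-D3(BJ)/def2-SVP; the move, -6.8 kcal/mol. The 189 steps of its class computed alike show -7.1 kcal/mol in the median for that change, eight of ten between -8.6 kcal/mol and -5.6 kcal/mol: this step lies inside that span. Add the class's median to a barrier at B3LYP/def2-SVP: in eight of ten or more of these steps the sum lay within 1.5 kcal/mol of the barrier at B3LYP-D3(BJ)/def2-SVP; on a next step of the class allow for as much. For this step too the sum came within the allowance: 44.5 kcal/mol, 0.3 kcal/mol from its barrier at B3LYP-D3(BJ)/def2-SVP; with nothing added the two barriers lie 6.8 kcal/mol apart; this step is one of the 189 steps counted.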